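All the groups on the reacting atoms can be read off the reaction as drawn: `COc1ccccc1[C:9](=O)[O:4]/[CH:1]=[N:2]/C>>COc1ccccc1[C:9](=O)[N:2](C)[CH:1]=[O:4]`. As drawn, from left to right, this step is a Mumm rearrangement. The reactant is one molecule, and four of its heavy atoms carry the change: C1, N2, O4 and C9. C9 is a carbonyl carbon: it holds a doubly bonded oxygen that bears no label, a benzene ring, and O4. That ring has a methoxy group on the ring carbon next to the one that holds C9. O4 links C9 to C1 through two single bonds. C1 carries one hydrogen, a single bond to O4 and a double bond to N2. N2 carries a methyl group besides C1 and, as drawn, no hydrogen. O4 and N2 are thus both attached to C1, one on each side of it, and C9 is attached to O4 alone of the two. No formal charge stands on any atom, and no second molecule enters the equation. Across the arrow, N2-C9 forms and O4-C9 breaks, so C9 exchanges O4 for N2 as its singly bonded neighbour. In the same step C1-O4 rises to a double bond and C1-N2 drops to a single bond. The unlabelled carbonyl oxygen, the benzene ring with its methoxy group, the methyl group and the hydrogen on C1 stay where they stood. The product is an imide: N2 now bears three carbons, namely the methyl carbon, C1 and C9, and C1 is a formyl carbon with O4 as its carbonyl oxygen. On geometries from B3LYP-D3(BJ)/def2-SVP throughout: electronic energies in the gas phase, with barriers from the reactant at its lowest located minimum. The barrier of this step: 28.7 kcal/mol at M06-2X/def2-TZVP; 25.4 kcal/mol at ωB97M-V/def2-TZVP; the move, -3.3 kcal/mol. For that change the class's median is -2.6 kcal/mol over 110 steps computed alike; eight of ten lie between -2.9 kcal/mol and -2.1 kcal/mol; this step lies under the lower end of that span. What to allow for on a next step of this class computed alike: 0.5 kcal/mol around the barrier at M06-2X/def2-TZVP with the class's median added, as in eight of ten or more of these steps. This step's own sum, 26.1 kcal/mol, misses its barrier at ωB97M-V/def2-TZVP by 0.7 kcal/mol: more than the allowance; taken as it is, the barrier at M06-2X/def2-TZVP misses that at ωB97M-V/def2-TZVP by 3.3 kcal/mol; this step is one of the 110 steps counted.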